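`C[C:7](=[O:9])[N:3](C)[SiH2:2]c1c(F)c(F)c(F)c(F)c1F`

The question is what replacing the pentafluorophenyl group on Si2 of `C[C:7](=[O:9])[N:3](C)[SiH2:2]c1c(F)c(F)c(F)c(F)c1F` by the trifluoromethyl group of `C[C:7](=[O:9])[N:3](C)[SiH2:2]C(F)(F)F` does to the shift of silicon from N3 to O9.

In both reactants N3 is bonded to C7, to a methyl group and to Si2. C7 also carries a methyl group and the doubly bonded O9. Si2 carries two hydrogens and the group that varies. The change therefore sits directly on an atom that gains one bond and loses another. The step for the pentafluorophenyl member is `C[C:7](=[O:9])[N:3](C)[SiH2:2]c1c(F)c(F)c(F)c(F)c1F>>C/[C:7]([O:9][SiH2:2]c1c(F)c(F)c(F)c(F)c1F)=[N:3]\C`. Si2-O9 forms and Si2-N3 breaks, while N3-C7 rises to a double bond and C7-O9 drops to a single bond.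

From the structures the forecaster expected both groups to make Si2 accept an extra donor more strongly. The forecaster reasoned that the trifluoromethyl group would pull electron density more sharply at the atom bonded to silicon. It argued that the aryl ring would hold its fluorines further away and that its pi system could partly donate back. The forecaster thought the pentafluorophenyl ring might also interact weakly with the carbonyl oxygen in the reactant, and that this would raise the barrier measured from that minimum. The forecaster expected the trifluoromethyl member to have the lower barrier. Both groups should act in the same direction, which would keep the gap between the members limited.

Unless something else is named, an energy here is an electronic energy at ωB97M-V/def2-TZVP on geometries from B3LYP-D3(BJ)/def2-SVP in the gas phase, and a barrier is counted from the reactant at its lowest located minimum. On the direction of the effect, the blind forecast that the trifluoromethyl member would have the lower barrier holds: the barrier in electronic energy above the reactant at its lowest located minimum at ωB97M-V/def2-TZVP//B3LYP-D3(BJ)/def2-SVP in the gas phase for the trifluoromethyl member, 6.7 kcal/mol, is lower than that for the pentafluorophenyl member, 9.8 kcal/mol. The blind forecast of 2.0 kcal/mol for the gap by which the trifluoromethyl member would lie below the other, both barriers taken in electronic energy above the reactant at its lowest located minimum at ωB97M-V/def2-TZVP//B3LYP-D3(BJ)/def2-SVP in the gas phase, came out 1.1 kcal/mol too small, which counts as a hit. From one member to the other, the barrier in electronic energy above the reactant at its lowest located minimum at ωB97M-V/def2-TZVP//B3LYP-D3(BJ)/def2-SVP in the gas phase of the pentafluorophenyl member lies 3.1 kcal/mol above that of the trifluoromethyl member.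

The transition states come next. By bond order is meant the Wiberg bond order in the IAO basis, by charge the IAO charge, at B3LYP-D3(BJ)/def2-SVP. For the forming bond, Si2-O9 at the transition state of the trifluoromethyl member, 1.85 Å, is shorter than that bond at the transition state of the pentafluorophenyl member, 1.89 Å. For the breaking bond at the same silicon, Si2-N3 at the transition state of the pentafluorophenyl member, 2.01 Å, is shorter than that bond at the transition state of the trifluoromethyl member, 2.06 Å. As to where each saddle point lies on the path, the transition state of the pentafluorophenyl member is central, and the transition state of the trifluoromethyl member is late. At Si2, the atom that carries the varied group, the charge on Si2 at the transition state of the pentafluorophenyl member, 0.94 e, is more positive than that at the transition state of the trifluoromethyl member, 0.91 e. The atoms at the other ends of the two bonds remain: the two members are about the same in the charge on N3 and the charge on O9, all at the transition state.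

At the end of the step, the reaction energy in electronic energy between the separate, relaxed molecules of the two sides at ωB97M-V/def2-TZVP//B3LYP-D3(BJ)/def2-SVP in the gas phase for the trifluoromethyl member, 4.3 kcal/mol, and that for the pentafluorophenyl member, 4.0 kcal/mol, are about the same. Back at the barriers, the barrier in electronic energy above the reactant at its lowest located minimum at B3LYP-D3(BJ)/def2-SVP in the gas phase for the trifluoromethyl member, 9.1 kcal/mol, is lower than that for the pentafluorophenyl member, 12.3 kcal/mol.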